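`N[N:2]([NH2:3])[CH3:7].CC[CH:9]=[O:5]`

The bonds to be made are C9-C7 and O5-H3, and the bonds to be broken are C7-N2 and N3-H3, in the reaction `N[N:2]([NH2:3])[CH3:7].CC[CH:9]=[O:5]>>CC[CH:9]([OH:5])[CH3:7].[H]/[N:3]=[N:2]/N`. One partner, `[CH3:7][N:2](N)[NH2:3]`, is a chain of three nitrogen atoms with N2 in the middle. N2 also carries the methyl carbon C7, and N3 carries H3. The other partner, `CC[CH:9]=[O:5]`, brings the carbonyl group, with C9 double-bonded to O5. Reading the two sides against each other, the methyl group leaves N2 for C9, and H3 leaves N3 for O5. C9-O5 drops to a single bond and N2-N3 rises to a double bond. The products are the alcohol `CC[CH:9]([CH3:7])[OH:5]` and `[H]/[N:3]=[N:2]/N`, which keeps all three nitrogen atoms in its chain. The calculation has the reacting atoms in a ring of six atoms at the transition state, and the ring can be read off the labels: C7, N2, N3, H3, O5, C9.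

Several things are open. How high is the climb? Where on the path does the transition state lie? How many stages does the path have? And do the bonds change together or one after the other?

For the energies to come, barriers are counted from the complex of the two partners; unless something else is named they are given in electronic energy, in the gas phase, at B3LYP-D3(BJ)/def2-SVP. For the bonds, by bond order is meant the Wiberg bond order in the IAO basis.

The atoms to watch are C7, with its bond to N2 at stake and its bond to C9 to be made, and H3, which has to cross from N3 to O5. For these atoms, at 25% of the stretch of the path in which the bonds change the electronic energy at B3LYP-D3(BJ)/def2-SVP in the gas phase is 46.1 kcal/mol above the complex of the two partners, with C9-C7 at 2.62 Å (bond order 0.13), O5-H3 at 1.89 Å (0.05), C7-N2 at 2.09 Å (0.60), N3-H3 at 1.03 Å (0.85).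

The next thing to look at is the top of the climb. That top comes out as a 49.5 kcal/mol barrier in electronic energy above the complex of the two partners at B3LYP-D3(BJ)/def2-SVP in the gas phase. Next to it stands a 60.8 kcal/mol barrier in electronic energy above the complex of the two partners at ωB97M-V/def2-TZVP//B3LYP-D3(BJ)/def2-SVP in the gas phase. Where on the path does that top sit? The transition state comes at 43% of the stretch of the path in which the bonds change, and judged by how far the bond changes have come, the transition state is early. And the stages? The path runs in one stage.

Now the sequence of the bonds. Along the path C7-N2 changes before C9-C7, and along the path O5-H3 lags behind C7-N2. Along the path C7-N2 changes before N3-H3. Bond by bond, C7-N2 reaches half of its change at 31% of the stretch of the path in which the bonds change, and C9-C7 reaches half of its change at 52% of that stretch. For the bonds to H3, O5-H3 reaches half of its change at 84% of that stretch, and N3-H3 reaches half of its change at 84% of that stretch.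

Then comes the question of how H3 stands between N3 and O5, and how C9 stands to C7. At 98% of the stretch of the path in which the bonds change the electronic energy at B3LYP-D3(BJ)/def2-SVP in the gas phase is 2.8 kcal/mol below the complex of the two partners, with C9-C7 at 1.66 Å (bond order 0.97), O5-H3 at 1.01 Å (0.68), C7-N2 at 2.69 Å (0.01), N3-H3 at 1.58 Å (0.21). At 98% of that stretch the path is not yet at its end: the energy there lies 23.8 kcal/mol above the minimum at the product end of the path. The calculation gives a reaction energy of -26.6 kcal/mol in electronic energy between the minima at the two ends of the path at B3LYP-D3(BJ)/def2-SVP in the gas phase.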